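A: The forecaster saw the structures, the level, the medium and the bonds that change, and it saw no number from the calculation. The step as drawn is `C[C:2]1=[C:6](c2cccc(C#N)c2)[O:4][C:9](=[O:3])[C:8]1=[O:7]>>C[C:2]([C:6](c1cccc(C#N)c1)=[O:4])=[C:8]=[O:7].[C-:9]#[O+:3]`.

B: What can anyone read off that drawing?

A: The ring has five members. Two of its carbons carry a carbonyl oxygen: C9 holds O3 and C8 holds O7. C2 bears a methyl group, and C6 bears an aryl ring with a cyano group in the meta position. O4 links C6 to C9.

B: And which bonds go?

A: O4-C9 and C9-C8 break, so C9 leaves with O3. In the drawn product O4-C6 rises to a double bond, C8-C2 rises to a double bond, C9-O3 rises to a triple bond, and C2-C6 drops to a single bond.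

A: The step drawn here, read from left to right, is a loss of carbon monoxide from a furan-2,3-dione to an alpha-oxoketene.

B: What did the forecaster make of the two breaking bonds?

A: The forecaster reasoned that C9-C8 would be the weaker of the two and would stretch furthest. It argued that cleaving C9-C8 should let the developing ketene system begin to stabilise the fragments. It reasoned that O4-C9 would keep partial ester character and stay clearly bonded at the transition state.

B: And the height of the barrier?

A: The forecaster thought the methyl group would donate into the forming cumulene. It thought the aryl group would conjugate with the emerging ketone. The cyano group was thought to be too remote to matter much. The forecaster judged that these effects would be small, so the barrier should lie close to that of the bare ring.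

B: Where would the transition state sit on the path?

A: The forecaster expected the step to cost energy overall, and it concluded that the transition state would be central.

B: Now the calculation. Which energies come first?

A: The level is M06-2X/def2-TZVP//B3LYP-D3(BJ)/def2-SVP in the gas phase and the energies are given in electronic energy, unless something else is named; a barrier is counted from the reactant at its lowest located minimum. For the whole step the calculation gives a reaction energy of 16.0 kcal/mol in electronic energy between the separate, relaxed molecules of the two sides at M06-2X/def2-TZVP//B3LYP-D3(BJ)/def2-SVP in the gas phase.

B: And the climb to the saddle point?

A: The transition state stands at a 33.6 kcal/mol barrier in electronic energy above the reactant at its lowest located minimum at M06-2X/def2-TZVP//B3LYP-D3(BJ)/def2-SVP in the gas phase. The blind forecast of 32.0 kcal/mol for the barrier in electronic energy above the reactant at its lowest located minimum at M06-2X/def2-TZVP//B3LYP-D3(BJ)/def2-SVP in the gas phase came out 1.6 kcal/mol too low, which counts as a hit.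

B: Take the breaking bonds one at a time. What about O4-C9?

A: That bond opens with an O4-C9 distance of 1.38 Å at the reactant end of the path and arrives at an O4-C9 distance of 2.14 Å at the transition state. The forecast of 1.75 Å for O4-C9 came out 0.39 Å too short.

B: And C9-C8?

A: The same path has a C9-C8 distance of 1.55 Å at the reactant end of the path and then a C9-C8 distance of 2.14 Å at the transition state. The forecast of 2.10 Å for C9-C8 came out 0.04 Å too short, which counts as a hit. The guess that C9-C8 would stretch furthest does not hold: O4-C9 has lengthened more.

B: What do the bond orders add to those distances?

A: Bond orders are Wiberg bond orders in the IAO basis and charges are IAO charges, at B3LYP-D3(BJ)/def2-SVP. The saddle point has an O4-C9 bond order of 0.20 at the transition state and a C9-C8 bond order of 0.31. O4-C9 stands at 80% of its change in bond order, and C9-C8 stands at 65% of its change in bond order. Along the path C9-C8 lags behind O4-C9.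

B: And the other bonds in the list?

A: The same structure shows an O4-C6 bond order of 1.59 at the transition state, a C8-C2 bond order of 1.43 and a C2-C6 bond order of 1.18. The two carbonyl bonds stand at a C9-O3 bond order of 2.42 and a C8-O7 bond order of 1.97.

B: What happens to the charges on the atoms around the departing carbon?

A: O4 goes from -0.32 e on O4 at the reactant end of the path to -0.42 e on O4 at the transition state. C9 goes from 0.47 e on C9 at the reactant end of the path to 0.26 e on C9 at the transition state. C8 goes from 0.29 e on C8 at the reactant end of the path to 0.43 e on C8 at the transition state.

B: What shape has the whole path, and where on it does the saddle point stand?

A: The path runs in one stage, with a synchronicity of 0.89 at the transition state. The two breaking bonds have made 72% of their change in bond order on average at the transition state. The blind forecast that the transition state would be central does not hold: the transition state is late.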